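`Clc1ccc([CH:9]=[N+:6]=[N-:1])cc1.COC(=O)[C:3]#[C:5]C(F)(F)F`

C9-C3 and N1-C5 are the bonds to be made in `Clc1ccc([CH:9]=[N+:6]=[N-:1])cc1.COC(=O)[C:3]#[C:5]C(F)(F)F>>COC(=O)[C:3]1=[C:5](C(F)(F)F)[N:1]=[N:6][C@@H:9]1c1ccc(Cl)cc1`. As drawn, from left to right, this step is a 1,3-dipolar cycloaddition of a diazo compound to an alkyne.

Take the diazo compound. C9 is its carbon end: it carries one hydrogen and a benzene ring with a chlorine para to C9, and it is double-bonded to N6. N6 is the middle atom of the chain and bears the formal plus charge. N1 is the terminal nitrogen, double-bonded to N6, and bears the formal minus charge.

Now the alkyne. Its triple bond joins C3 and C5, and neither carbon has a hydrogen. C3 carries the methyl ester group, attached through the ester's carbonyl carbon, and C5 carries the trifluoromethyl group. The two ends of the alkyne differ, and the labels say which way round the two molecules meet: the carbon end of the diazo compound goes to the carbon with the ester, and the terminal nitrogen goes to the carbon with the trifluoromethyl group.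

C9-N6 drops to a single bond, and C3-C5 drops to a double bond. Between N1 and N6 the drawing shows a double bond on each side of the arrow. Every atom of the two starting molecules ends up in the one product.

That product is a neutral five-membered ring of C3, C5, N1, N6 and C9, with no formal charges left. C9 is now a stereocentre, drawn as one configuration, and bears its hydrogen, the chlorophenyl ring, N6 and C3. The ester and the trifluoromethyl group sit on the two carbons of the ring's carbon-carbon double bond.

Geometries from B3LYP-D3(BJ)/def2-SVP; on them electronic energies in the gas phase, barriers from the separated molecules. At B3LYP/def2-SVP this step's barrier is 12.9 kcal/mol, at B3LYP-D3(BJ)/def2-SVP 2.1 kcal/mol: a move by -10.8 kcal/mol. The 226 steps of its class computed alike show -7.9 kcal/mol in the median for that change, eight of ten between -9.7 kcal/mol and -6.2 kcal/mol: this step lies under the lower end of that span. In eight of ten or more of these steps the class's median, added to the barrier at B3LYP/def2-SVP, gave the barrier at B3LYP-D3(BJ)/def2-SVP to within 1.8 kcal/mol: on a next step of the class computed alike allow for that much. This step's own sum, 5.0 kcal/mol, misses its barrier at B3LYP-D3(BJ)/def2-SVP by 2.9 kcal/mol: more than the allowance.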